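`[CH:6]#[N+:3][CH2-:4].CC/[CH:9]=[CH:8]/[N+](=O)[O-]`

What happens to the barrier of this ring closure when the ethyl group on the nitro alkene is swapped for a trifluoromethyl group?

Let us start with what the drawings show. Both reactions use the same partner, `[CH:6]#[N+:3][CH2-:4]`: C6 is the carbon at one end, N3 stands in the middle and C4 is the methylene end. The other partner is an alkene with two carbons that react. C8 carries the nitro group in both members. C9 carries the group that varies: ethyl in `CC/[CH:9]=[CH:8]/[N+](=O)[O-]`, trifluoromethyl in `O=[N+]([O-])/[CH:8]=[CH:9]/C(F)(F)F`. In each reaction C6-C8 forms and C4-C9 forms. Each product is a five-membered ring. The one change sits directly on C9, an atom that gains a bond.

Here is what one would expect from the structures alone. C4 would act as the nucleophilic end of the dipole and would attack C9. The forecaster reasoned that an ethyl group would push electron density toward C9 and would raise the empty orbital of the alkene. A trifluoromethyl group should do the opposite: it should pull density away, lower that orbital and make C9 more electrophilic. The forecaster argued that the gas phase would amplify this kind of charge-transfer stabilisation. The forecaster expected the trifluoromethyl member to have the lower barrier, and it guessed the size of the gap too.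

Barriers are counted from the separated molecules; unless something else is named they are given in electronic energy, in the gas phase, at ωB97M-V/def2-TZVP//B3LYP-D3(BJ)/def2-SVP. The blind forecast that the trifluoromethyl member would have the lower barrier holds: the barrier in electronic energy above the separated molecules at ωB97M-V/def2-TZVP//B3LYP-D3(BJ)/def2-SVP in the gas phase for the ethyl member, 2.9 kcal/mol, is higher than that for the trifluoromethyl member, -4.5 kcal/mol. On the size of the separation, the blind forecast of 4.0 kcal/mol for the gap by which the trifluoromethyl member would lie below the other, both barriers taken in electronic energy above the separated molecules at ωB97M-V/def2-TZVP//B3LYP-D3(BJ)/def2-SVP in the gas phase, came out 3.4 kcal/mol too small. Going from one member to the other, the barrier in electronic energy above the separated molecules at ωB97M-V/def2-TZVP//B3LYP-D3(BJ)/def2-SVP in the gas phase of the trifluoromethyl member lies 7.4 kcal/mol below that of the ethyl member.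

Now let us open each transition state and go through it piece by piece. By bond order is meant the Wiberg bond order in the IAO basis, by charge the IAO charge, at B3LYP-D3(BJ)/def2-SVP. The changed group stands on C9. The atom to look at now is C9 itself. The charge on C9 at the transition state of the trifluoromethyl member, -0.22 e, is more negative than that at the transition state of the ethyl member, -0.13 e. At its neighbour in the alkene, the charge on C8 at the transition state of the ethyl member, -0.13 e, is more negative than that at the transition state of the trifluoromethyl member, -0.09 e. For the two ends of the other partner, the two members are about the same in the charge on C6 and the charge on C4, all at the transition state.

Take the forming bonds next, C4-C9 and C6-C8. C4-C9 and C6-C8 are about equally far along at the transition state of the trifluoromethyl member. How evenly do the two change in each member? The synchronicity at the transition state of the trifluoromethyl member, 0.93, is larger than that at the transition state of the ethyl member, 0.82. And how far have they come? The mean share of their change in bond order that the two forming bonds have made at the transition state of the trifluoromethyl member, 16%, is smaller than that at the transition state of the ethyl member, 23%. On the position along the path, the transition state is early in both members.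

Then comes the end of the step, the ring products: the reaction energy in electronic energy between the separate, relaxed molecules of the two sides at ωB97M-V/def2-TZVP//B3LYP-D3(BJ)/def2-SVP in the gas phase for the ethyl member, -74.8 kcal/mol, is higher than that for the trifluoromethyl member, -82.2 kcal/mol. One further pair of barriers closes the answer: the barrier in electronic energy above the separated molecules at B3LYP-D3(BJ)/def2-SVP in the gas phase for the ethyl member, 0.1 kcal/mol, is higher than that for the trifluoromethyl member, -7.7 kcal/mol.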